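What could a forecaster see here? The drawn structures, the bonds that change, the level, the medium and the question put to it, and no number of the calculation. The step as drawn is `C[C:6](=[O:7])[N:3](C)[SiH3:1]>>C/[C:6]([O:7][SiH3:1])=[N:3]\C`. As drawn, from left to right, this step is a 1,3-shift of a silyl group from nitrogen to oxygen. In the reactant the carbonyl carbon C6 bears a methyl group, is double-bonded to O7 and is single-bonded to N3. N3 carries a methyl group and the silicon Si1, and Si1 carries three hydrogens. In the product Si1 is bound to O7, and N3 is double-bonded to C6. So Si1-O7 forms and Si1-N3 breaks, while N3-C6 rises to a double bond and C6-O7 drops to a single bond. All of this can be read from the drawing. What the drawing leaves open is how long the two bonds to silicon are at the saddle point, what that saddle point looks like, and how high the barrier stands.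

The forecaster pictured one concerted passage through a cyclic transition state. It reasoned that silicon would tolerate being bound to N3 and O7 at once. The forecaster reasoned that both bonds would be partial at one moment, and that the transition state should be central. The forecaster expected Si1-N3 to be stretched beyond its normal length and Si1-O7 to be roughly as long. The forecaster reasoned that the cyclic arrangement and the partial loss of amide delocalisation would cost energy, and that the hypervalent stabilisation of silicon should lower the barrier. From these costs it guessed a figure for the barrier.

Now the calculation. What has to be known first is whether the path has a saddle point at all, and what moves there. The optimised saddle point has a single imaginary frequency of 281i cm-1. Si1-O7 makes up 55% of the stretching of the two forming and breaking bonds in the imaginary mode, and Si1-N3 makes up 45% of the stretching of the two forming and breaking bonds in the imaginary mode.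

How long is the bond to nitrogen at that point? The computed path starts with Si1-N3 measuring 1.79 Å at the reactant end of the path and reaches Si1-N3 measuring 2.02 Å at the transition state. The forecast of 2.05 Å for Si1-N3 was 0.03 Å too long, which counts as a hit. And the bond to oxygen? The optimised structures show Si1-O7 measuring 1.71 Å at the product end of the path and Si1-O7 measuring 1.93 Å at the transition state. The forecast of 2.00 Å for Si1-O7 was 0.07 Å too long, which counts as a hit.

Lengths alone leave the look of the saddle point open, and bond orders are needed next. The bond orders are of Wiberg's kind, in the IAO basis and the charges are IAO charges, at B3LYP-D3(BJ)/def2-SVP. The saddle point has a bond order of 0.46 for Si1-O7 at the transition state and a bond order of 0.47 for Si1-N3. Beside these stand a bond order of 1.54 for N3-C6 and a bond order of 1.29 for C6-O7. Si1-O7 has made 59% of its change in bond order, and Si1-N3 has made 46% of its change in bond order. On average the two forming and breaking bonds stand at 52% of their change in bond order. The same structure has a synchronicity of 0.88 at the transition state. The blind forecast that the transition state would be central holds: the saddle point is central.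

What do the charges do on the way there? The nitrogen pair is N3 with a charge of -0.44 e at the reactant end of the path and N3 with a charge of -0.35 e at the transition state. For oxygen the pair is O7 with a charge of -0.48 e at the reactant end of the path and O7 with a charge of -0.53 e at the transition state. Silicon comes with Si1 with a charge of 0.75 e at the reactant end of the path and Si1 with a charge of 0.78 e at the transition state.

That leaves the energies, and a convention has to stand before them: energies are given in electronic energy at PBE0-D3(BJ)/def2-TZVP//B3LYP-D3(BJ)/def2-SVP in the gas phase, unless something else is named, and a barrier is counted from the reactant at its lowest located minimum. How do the two ends of the path compare? The calculation arrives at a reaction energy in electronic energy between the separate, relaxed molecules of the two sides at PBE0-D3(BJ)/def2-TZVP//B3LYP-D3(BJ)/def2-SVP in the gas phase that comes to 4.6 kcal/mol. Does a continuum around the molecule move the barrier? Going from the gas phase to the SMD (solvation model based on density) continuum model of acetonitrile at B3LYP-D3(BJ)/def2-SVP, in electronic energy, moves the barrier, counted from the reactant at its lowest located minimum, by 0.4 kcal/mol, which counts as about the same. Going from the gas phase to the SMD (solvation model based on density) continuum model of toluene at B3LYP-D3(BJ)/def2-SVP, in electronic energy, moves the barrier, counted from the reactant at its lowest located minimum, by 0.1 kcal/mol, which counts as about the same. And how high is the barrier across the functionals? With the saddle point and the minima on both sides kept as optimised at B3LYP-D3(BJ)/def2-SVP, the barrier in electronic energy above the reactant at its lowest located minimum in the gas phase comes to 13.7 kcal/mol at B3LYP-D3(BJ)/def2-SVP, 12.7 kcal/mol at M06-2X/def2-TZVP, 15.1 kcal/mol at ωB97X-D/6-311+G(d,p), 12.7 kcal/mol at ωB97X-D/def2-TZVP and 10.9 kcal/mol at PBE0-D3(BJ)/def2-TZVP. The blind forecast of 22.0 kcal/mol for the barrier in electronic energy above the reactant at its lowest located minimum at PBE0-D3(BJ)/def2-TZVP//B3LYP-D3(BJ)/def2-SVP in the gas phase was 11.1 kcal/mol too high.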